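Problem. Ethene and an acrylic hydrazide combine into one chain: `[CH2:2]=[CH2:7].C=[CH:4][C:6](=O)NN>>C=[CH:4][CH2:2][CH2:7][C:6](=O)NN`. How high is the barrier, and which of the two new carbon-carbon bonds is further along at the transition state? The convention for the answer: unless something else is named, an energy here is an electronic energy at B3LYP-D3/TZVP in the gas phase, and a barrier is counted from the separate reactants, each as the data set optimised it on its own. Bond orders and charges are ours, at B3LYP-D3(BJ)/def2-SVP on the geometries of the RGD1 data set; the energies are that set's own, at B3LYP-D3/TZVP; the set assigned the saddle point to this reaction with a trained classifier, and it reports no path followed from it at a DFT level.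

Solution. I read the structures before anything else. In `C=[CH:4][C:6](=O)NN` the vinyl carbon C4 is bonded directly to the carbonyl carbon C6. In `C=[CH:4][CH2:2][CH2:7][C:6](=O)NN` two methylene groups, C2 and C7, stand between them, and these are the two carbons of `[CH2:2]=[CH2:7]`. So ethene is inserted into the bond between the vinyl group and the carbonyl group. That fixes the list of bonds. C7-C6 forms. C2-C4 forms. C6-C4 breaks. C7-C2 drops to a single bond. The terminal vinyl double bond, the carbonyl oxygen and the hydrazide nitrogens are drawn the same on both sides.

What kind of transition state goes with this? The four reacting carbons C2, C7, C6 and C4 form a ring of four atoms at the saddle point. Open questions for that ring: how close are the atoms, and how far has each bond changed?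

For the distances, the calculation gives C7-C6 at 1.67 Å and C2-C4 at 2.01 Å and C6-C4 at 1.63 Å at the transition state. On the two new bonds, C7-C6 at the transition state, 1.67 Å, is shorter than C2-C4, 2.01 Å.

Lengths alone do not say what share of its change a bond has made, so I turn to bond orders; bond orders are Wiberg bond orders in the IAO basis and charges are IAO charges, at B3LYP-D3(BJ)/def2-SVP on the data set's geometries. The calculation gives a C7-C6 bond order of 0.73 at the transition state and a C2-C4 bond order of 0.40. The bond to be given up shows a C6-C4 bond order of 0.78, and the ethene bond shows a C7-C2 bond order of 1.16. As shares of change: C7-C6 stands at 75% of its change in bond order, C2-C4 stands at 39% of its change in bond order, and C6-C4 stands at 22% of its change in bond order. That answers the second part of the problem: at the transition state, C2-C4 is less advanced than C7-C6. How even is the change over the ring? The calculation gives a synchronicity of 0.67 at the transition state.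

Where along the whole change does the saddle point stand? On average the three forming and breaking bonds stand at 45% of their change in bond order at the transition state, and this is a central transition state.

Now the height. For this four-membered saddle point the calculation gives a barrier of 78.5 kcal/mol in electronic energy at B3LYP-D3/TZVP in the gas phase (above the separate reactants, each as the data set optimised it on its own). What does the exchange of bonds give back overall? The calculation gives a reaction energy of -23.5 kcal/mol in electronic energy at B3LYP-D3/TZVP in the gas phase (between the molecules of the two sides, each as the data set optimised it on its own). For the way back, the expulsion of ethene from the chain, it gives a reverse barrier in electronic energy at B3LYP-D3/TZVP in the gas phase (above the product as the data set optimised it on its own) that comes to 102.0 kcal/mol.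

Answer: a barrier of 78.5 kcal/mol in electronic energy at B3LYP-D3/TZVP in the gas phase (above the separate reactants, each as the data set optimised it on its own); C7-C6 further along than C2-C4 at the transition state.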